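I begin with what is drawn: `CC(C)(C)O[C@](Oc1ccccc1)([N@@H+:3]1[C@@H](c2ccc(OCc3ccccc3F)cc2F)CC[C@H]1C(N)=O)[O-:4].c1[c:5](=[O:8])[nH:1]ccc1>>c1(cc(F)c(cc1)[C@@H]1[N:3]([C@](OC(C)(C)C)(Oc2ccccc2)[OH:4])[C@@H](CC1)C(=O)N)OCc1c(cccc1)F.[n:1]1[c:5]([OH:8])cccc1`

First, the forecaster thought of the pyridone as a shuttle across the adduct. It pictured one molecule handing over one proton while taking up another.

The drawing shows a proton relay through 2-pyridone that turns a zwitterionic tetrahedral adduct into the neutral one.

I read the drawing for myself. In the substrate, N3 carries H3 and a formal positive charge. O4 carries a formal negative charge. N3 and O4 sit on one carbon. That carbon also bears a tert-butoxy group and a phenoxy group. In the pyridone, N1 carries H1 and C5 carries O8. O4-H1 forms and H3-O8 forms. N3-H3 breaks and N1-H1 breaks. I commit to that list.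

Now the forecaster's reasoning on the height. The forecaster argued that separated charges on nearby atoms would be poorly stabilised in the gas phase. It reasoned that the substrate should lie high in energy. It judged O4 to remain a powerful base toward H1. It thought H3 quite acidic. It expected O8 to be a good acceptor. It expected the remaining cost to be mostly the motion of the two hydrogens. The forecaster concluded that both driving forces should ease the barrier.

Then the shape of the transition state. The forecaster expected the alkoxide to go ahead of the other transfer. It pictured H1 as largely handed to O4. It expected O4-H1 to be stretched only moderately beyond a normal hydroxyl length. It expected H3 to stand nearer N3 or about central. It pictured the forming H3-O8 bond as the looser of the two forming bonds.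

I turn to the calculation. OrbMol v2 (a neural network potential) supplied the energies and structures. Counting starts at the reactant-side minimum, with gas-phase electronic energy; at the reactant end the molecules lie together as one complex.

How high is the climb? The computed step has a 7.7 kcal/mol barrier. The blind guess of 3.0 kcal/mol for the barrier lay 4.7 kcal/mol too low. Then the balance of the step: the calculation finds a reaction energy of 1.5 kcal/mol, between the minima at either end, where the products remain together as one complex. Just one starting arrangement and conformer of the partners was followed.

I turn to the bonds. GFN2-xTB gave the bond orders, of Wiberg's kind.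

I take H1 now. On the pyridone side I find N1-H1 measuring 1.04 Å at the reactant end of the path, set beside an N1-H1 distance of 1.58 Å at the transition state. The same picture has an N1-H1 bond order of 0.16. On the substrate side I write down an O4-H1 bond order of 0.69. The optimised structure has O4-H1 measuring 1.04 Å at the saddle point. The forecast of 1.15 Å for O4-H1 lay 0.11 Å too long. Next to that I set O4-H1 at 0.99 Å at the product end.

I take H3 now. The substrate side gives N3-H3 of length 1.04 Å at the path's reactant end, set beside N3-H3 measuring 1.21 Å at the saddle point. I note an N3-H3 bond order of 0.54. N3-H3 in the transition state, 1.21 Å, is shorter than N1-H1, 1.58 Å. The pyridone ring contributes an O8-C5 bond order of 1.31 in the transition structure. For the contact to O8 I write down an H3-O8 bond order of 0.34. One pair of lengths remains: H3-O8 at 0.99 Å at the end of the path, against H3-O8 at 1.31 Å in the transition state. The forecast of 1.35 Å for H3-O8 came out 0.04 Å too long. The potential imitates ωB97M-V/def2-TZVPD. To match DFT on like steps, the energy of the saddle point was lowered by three tenths of a kcal/mol. Zero-point energy is missing from the electronic energies, while a hydrogen moves in this step.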